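The substituents on the reacting atoms can be read directly from the drawn reaction, `C[N-:4][N+:1]#[C:6]C(F)(F)F.C[C:7]#[C:2]Br>>C[n:4]1[n:1][c:6](C(F)(F)F)[c:7](C)[c:2]1Br`. One partner, `C[N-:4][N+:1]#[C:6]C(F)(F)F`, is a nitrile imine. A methyl group sits on N4, the nitrogen that carries the formal negative charge. N1, the central nitrogen, carries the formal positive charge and bears no substituent. It is joined by a triple bond to C6, and C6 bears a trifluoromethyl group. The three atoms N4, N1 and C6 thus form a chain with a substituted atom at each end. The other partner, `C[C:7]#[C:2]Br`, is an alkyne whose two triple-bonded carbons carry different groups: C7 bears a methyl group and C2 bears a bromine atom. Neither partner contains a ring.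

The product, `C[n:4]1[n:1][c:6](C(F)(F)F)[c:7](C)[c:2]1Br`, is a pyrazole, a ring of five atoms. Going round it from the methyl-bearing nitrogen, one meets N4, N1, C6, C7 and C2, and C2 is joined back to N4. Each substituent stays on the atom that held it in the reactants: the methyl group on N4, the trifluoromethyl group on C6, the methyl group on C7 and the bromine atom on C2. Every atom of both partners is present in the product, and formal charges are absent from it.

Two bonds must form to close that ring, C6-C7 and N4-C2. Each end of the chain thus finds a carbon of the alkyne: the carbon with the trifluoromethyl group meets the carbon with the methyl group, and the nitrogen with the methyl group meets the carbon with the bromine atom. No bond breaks: N1 stays joined to N4 and to C6, and C7 stays joined to C2. The triple bonds drawn between C6 and N1 and between C7 and C2 stand in the product as ring bonds. At the transition state the reacting atoms form a ring of five atoms. What does reaching that saddle point cost?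

No structure was relaxed in a solvent: each number there rests on single points at the gas-phase geometries and is set against the gas phase; energies are electronic, at B3LYP-D3(BJ)/def2-SVP, the barrier counted from the complex of the two partners; 0.5 kcal/mol or less counts as about the same. The calculation gives the step a barrier of 10.2 kcal/mol in the gas phase. The conductor-like model raises the barrier by 1.5 kcal/mol in acetonitrile and raises it by 0.8 kcal/mol in toluene. SMD raises the barrier by 1.4 kcal/mol in acetonitrile and raises it by 0.7 kcal/mol in toluene. The conductor-like model and SMD lie within 0.5 kcal/mol of each other in the barrier, for each solvent. The charges are IAO charges. The labelled atoms are N4, N1 and C6 of the nitrile imine and C7 and C2 of the alkyne; at them C6-C7 and N4-C2 form, and N1-N4, C6-N1 and C7-C2 remain as bonds, the last two drawn with reduced order. Signs aside, the labelled atoms bear 0.18 e less charge at the transition state than at the reactant end of the path. Take the 7,221 steps computed alike whose labelled atoms bear over 0.10 e less charge, signs aside, at the transition state: in every 100 of them acetonitrile in the conductor-like model lowers the barrier in 31, leaves it about the same in 37 and raises it in 32; this step is among the 32 with the higher barrier; in SMD acetonitrile raises this step's barrier.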